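`CC[CH:5](CC)[CH2:8][S@+:6](C)[CH2-:9]`

Reading the drawing first: S6 bears the formal plus charge and holds a methyl group, the methylene C8 and the carbanion carbon C9, which bears the formal minus charge; next to C8 stands C5, a tertiary carbon with two ethyl groups and the lone hydrogen H5. The step as drawn: `CC[CH:5](CC)[CH2:8][S@+:6](C)[CH2-:9]>>C[S:6][CH3:9].CC[C:5](CC)=[CH2:8]`. As drawn, from left to right, this step is an alpha',beta elimination of a free sulfonium ylide over five centres, the ylide carbon taking the beta hydrogen, giving an alkene and a sulfide. The left side is one molecule, the ylide `[CH2-:9][S@@+:6](C)[CH2:8][CH:5](CC)CC`; the right side is two, the sulfide `C[S:6][CH3:9]` and the alkene `[CH2:8]=[C:5](CC)CC`. H5-C9 forms, and C9 becomes the second methyl group on S6 in the sulfide. H5-C5 breaks. C8-S6 breaks, which parts the sulfur fragment from the carbon skeleton. C5-C8 rises to a double bond, with C8 as the methylene end of the alkene. The plus on S6 and the minus on C9 are both gone on the product side, where both molecules are neutral as drawn. S6 is drawn with a set configuration on the left; in the sulfide it is no stereocentre. Both reaction energies are taken between the separate, relaxed molecules of the two sides, the reactant side's energy being taken off the product side's; the class is one in which one molecule becomes two; geometries, harmonic frequencies and energies are all computed at B3LYP-D3(BJ)/def2-SVP in the gas phase; free energies are for ideal gases at 298.15 K, each species at 1 atm. This step has an electronic reaction energy of -33.4 kcal/mol; in free energy it stands at -46.6 kcal/mol: a correction of -13.2 kcal/mol. By itself the entropy term is -12.2 kcal/mol: each of the two products has translation and rotation of its own, where the one reactant had a single share; beside the entropy term stands -1.0 kcal/mol of zero-point energy and thermal enthalpy. Taking every class together, over 8,144 computed steps in which one molecule becomes two, none larger than 24 non-hydrogen atoms, around a median of -15.1 kcal/mol, four in five of the corrections lie from -17.1 kcal/mol to -13.3 kcal/mol; for a step whose class is not counted, that gives: electronic reaction energy less 15.1 kcal/mol, margin 2.0 kcal/mol. That margin comes from the steps counted, most of which lose a small molecule, and does not hold for every class: many steps that split a molecule take off about 18 kcal/mol. In this class by itself 50 steps are counted: a median correction of -12.9 kcal/mol, with four in five from -13.6 kcal/mol to -11.8 kcal/mol; this step lies inside that range. To estimate the reaction energy in free energy of a further step of this class, take 12.9 kcal/mol off its electronic reaction energy and allow 1.1 kcal/mol (how far that range reaches from its median); both margins are on the correction between the two kinds of energy, neither on the level's own error. Here the rule by the count of molecules yields -48.5 kcal/mol and the calculation -46.6 kcal/mol: a gap of 1.9 kcal/mol, inside that rule's margin of 2.0 kcal/mol. The class's rule, worked likewise: -33.4 kcal/mol less 12.9 kcal/mol gives -46.3 kcal/mol, 0.3 kcal/mol from the computed -46.6 kcal/mol, inside the class's margin of 1.1 kcal/mol; here the class's rule comes nearer.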